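I start from the drawing: `F[C@H:7]([CH:3]=[CH2:6])[C@H:9](c1ccccc1)[CH:5]=[CH2:2]>>F/[CH:7]=[CH:3]\[CH2:6][CH2:2]/[CH:5]=[CH:9]\c1ccccc1`. C7 carries the fluorine and a vinyl group, with C3 attached to it and C6 as the methylene end. C9, the next carbon along, carries the phenyl ring and a second vinyl group, with C5 attached to it and C2 as the methylene end. So the two substituted carbons are neighbours, and the two methylene ends sit at the far ends of the chain. In the product the fluorine is still on C7 and the phenyl ring is still on C9.

As drawn, from left to right, this step is a Cope rearrangement.

Now I go through the bonds. C7-C9 breaks. C6-C2 forms. C3-C7 rises to a double bond, and so does C9-C5. C6-C3 drops to a single bond, and C5-C2 drops to a single bond too. At the saddle point the reacting atoms form a ring of six atoms, in a chair shape. That settles the bonds, and I move on.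

The geometry of the saddle point and of the minima on both sides was optimised at B3LYP-D3(BJ)/def2-SVP in the gas phase. Every other level is a single point on those structures. Three questions are open. How high is the barrier? How far does that number differ from level to level? Where does the product lie against the reactant?

I need a convention for the energies: what follows is electronic energy at B3LYP-D3(BJ)/def2-SVP in the gas phase, with each barrier counted from the reactant at its lowest located minimum, wherever nothing else is named. The calculation gives a 30.6 kcal/mol barrier above the reactant at its lowest located minimum, in electronic energy at B3LYP-D3(BJ)/def2-SVP in the gas phase. I write down the other levels one by one, with the B3LYP levels at the start. The step has a 34.5 kcal/mol barrier above the reactant at its lowest located minimum, in electronic energy at B3LYP/def2-SVP//B3LYP-D3(BJ)/def2-SVP in the gas phase. Next comes a 31.1 kcal/mol barrier above the reactant at its lowest located minimum, in electronic energy at B3LYP-D3(BJ)/def2-TZVP//B3LYP-D3(BJ)/def2-SVP in the gas phase. Now the M06-2X levels, the smaller basis set at the start. Here I have a 34.9 kcal/mol barrier above the reactant at its lowest located minimum, in electronic energy at M06-2X/6-31G(d)//B3LYP-D3(BJ)/def2-SVP in the gas phase. Then comes a 35.6 kcal/mol barrier above the reactant at its lowest located minimum, in electronic energy at M06-2X/6-311+G(d,p)//B3LYP-D3(BJ)/def2-SVP in the gas phase. One level remains, and it gives a 38.3 kcal/mol barrier above the reactant at its lowest located minimum, in electronic energy at ωB97X-D/def2-TZVP//B3LYP-D3(BJ)/def2-SVP in the gas phase.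

Now the product, in the same order. The step comes with a reaction energy of -5.2 kcal/mol between the reactant and the product, each at its lowest located minimum, in electronic energy at B3LYP-D3(BJ)/def2-SVP in the gas phase. Next comes a reaction energy of -5.7 kcal/mol between the reactant and the product, each at its lowest located minimum, in electronic energy at B3LYP/def2-SVP//B3LYP-D3(BJ)/def2-SVP in the gas phase. Then I note a reaction energy of -4.2 kcal/mol between the reactant and the product, each at its lowest located minimum, in electronic energy at B3LYP-D3(BJ)/def2-TZVP//B3LYP-D3(BJ)/def2-SVP in the gas phase. The next two are a reaction energy of -4.2 kcal/mol between the reactant and the product, each at its lowest located minimum, in electronic energy at M06-2X/6-31G(d)//B3LYP-D3(BJ)/def2-SVP in the gas phase and a reaction energy of -2.3 kcal/mol between the reactant and the product, each at its lowest located minimum, in electronic energy at M06-2X/6-311+G(d,p)//B3LYP-D3(BJ)/def2-SVP in the gas phase. The list closes with a reaction energy of -3.9 kcal/mol between the reactant and the product, each at its lowest located minimum, in electronic energy at ωB97X-D/def2-TZVP//B3LYP-D3(BJ)/def2-SVP in the gas phase.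

That leaves the shifts of the barrier, level by level. Set against B3LYP-D3(BJ)/def2-SVP, B3LYP/def2-SVP//B3LYP-D3(BJ)/def2-SVP raises the barrier, counted from the reactant at its lowest located minimum, by 3.9 kcal/mol; both barriers are in electronic energy in the gas phase. Next, set against B3LYP-D3(BJ)/def2-SVP, B3LYP-D3(BJ)/def2-TZVP//B3LYP-D3(BJ)/def2-SVP moves the barrier, counted from the reactant at its lowest located minimum, by 0.5 kcal/mol: the two values count as about the same; both barriers are in electronic energy in the gas phase. I turn to the M06-2X pair. Set against B3LYP-D3(BJ)/def2-SVP, M06-2X/6-31G(d)//B3LYP-D3(BJ)/def2-SVP raises the barrier, counted from the reactant at its lowest located minimum, by 4.3 kcal/mol; both barriers are in electronic energy in the gas phase. Then, set against B3LYP-D3(BJ)/def2-SVP, M06-2X/6-311+G(d,p)//B3LYP-D3(BJ)/def2-SVP raises the barrier, counted from the reactant at its lowest located minimum, by 5.0 kcal/mol; both barriers are in electronic energy in the gas phase. One shift is left to write down. Set against B3LYP-D3(BJ)/def2-SVP, ωB97X-D/def2-TZVP//B3LYP-D3(BJ)/def2-SVP raises the barrier, counted from the reactant at its lowest located minimum, by 7.7 kcal/mol; both barriers are in electronic energy in the gas phase.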